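Bonds first, and here is the step to read them from: `[CoH:5]<-1(<-[CH2:4]=[CH:2]1CO[C@]1(C2NCCN=2)Oc2c(OC1)cccc2)(<-[C-]#[O+])(<-[C-]#[O+])<-[P:1](c1ccccc1)(c1ccccc1)c1ccccc1>>[Co:5](<-[P:1](c1ccccc1)(c1ccccc1)c1ccccc1)([CH2:4][CH2:2]CO[C@]1(C2NCCN=2)Oc2c(OC1)cccc2)(<-[C-]#[O+])<-[C-]#[O+]`

C2-H5 forms, and Co5-H5 and Co5-C2 pass into an agostic contact. The step is a hydride shift from cobalt to the inner carbon of a bound alkene.

Reading the left side of the drawing, Co5 holds the hydride H5 directly and holds the alkene C2-C4 side-on, through both of its carbons. C4 is the terminal methylene, and C2 is the inner carbon, the one that carries the side chain. That chain runs through an ether oxygen to a benzodioxane ring, which bears an imidazoline ring on its quaternary carbon. The ligands on Co5 at the start include triphenylphosphine and two carbon monoxide ligands. On the right side of the drawing, C4 is the only carbon of the old alkene still drawn on Co5, and the phosphine and the carbonyls stay in place on the metal.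

The source of the structures and energies is a neural network potential named OrbMol v2; OrbMol v2 was fitted to ωB97M-V/def2-TZVPD, and a small network taught at this level on like steps corrected geometries and energies alike.

The drawing leaves several things open. Does H5 lose touch with the metal once it reaches C2? It is not drawn, but at the end H5 and C2 are still held by Co5, an agostic contact. Does P1 shift relative to the hydrogen? On Co5, P1 starts beside H5, and at the end it still stands beside H5. How does the alkene lie against the metal and its hydride? At the start the alkene lies across the line from Co5 to H5, and at the transition state it is still partly turned. Which spin state applies? All three points were computed with paired spins, as a singlet. Could the ligands swap places first? Forms with the ligands rearranged were not computed. What about the imidazoline and the aromatic ring? No other reactive group of the molecule was tested.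

Now the shape along the path, starting with the moving hydrogen. At the top of the barrier C2-H5 is 1.62 Å, in the final form 1.17 Å, and Co5-H5 measures 1.49 Å at the top of the barrier, against 1.46 Å in the starting form and 1.74 Å in the final form. Next comes the carbon frame around the metal. Co5-C2 is 2.06 Å in the starting form, 2.09 Å at the top of the barrier and 2.22 Å in the final form, and Co5-C4 is 2.04 Å at the top of the barrier and 1.96 Å in the final form. C2-C4 passes from 1.40 Å through 1.41 Å at the top of the barrier to 1.50 Å. For the geometry of the transfer itself, the angle C4-Co5-H5 is 84° at the top of the barrier, and the angle Co5-H5-C2 measures 84° at the top of the barrier.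

That leaves the energies.

The scale is gas-phase electronic energy, from the first minimum.

The step carries a barrier of 8.6 kcal/mol.

One starting conformer underlies the barrier.

The second minimum sits 1.0 kcal/mol below the first. Zero-point energy is missing from the electronic energies, and a hydrogen moves in this step. The drawing fixed which carbon ends on cobalt, and the calculation did not choose it.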